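`COC(=O)[N-:7]/[N+:9](C)=[N:8]/C.CO[C:2]#[C:1]C`

Five atoms, N7, N9, N8, C2 and C1, make up the ring in which the bonds of this step change at the saddle point, and the reaction as drawn is `COC(=O)[N-:7]/[N+:9](C)=[N:8]/C.CO[C:2]#[C:1]C>>COC(=O)[N:7]1[N:9](C)[N:8](C)[C:2](OC)=[C:1]1C`. The step drawn here, read from left to right, is a 1,3-dipolar cycloaddition of an azimine to an alkyne.

The azimine `COC(=O)[N-:7]/[N+:9](C)=[N:8]/C` is an open chain of three nitrogen atoms. N9 stands in the middle of this chain and carries a formal positive charge. N7, at one end, carries a formal negative charge, and N8, at the other end, is joined to N9 by a double bond. Each of the three nitrogen atoms bears one substituent: a methoxycarbonyl group on N7, attached through its carbonyl carbon, and a methyl group on each of N9 and N8. The alkyne `CO[C:2]#[C:1]C` holds its triple bond between C2 and C1. C2 bears a methoxy group, attached through oxygen, and C1 bears a methyl group. None of the five reacting atoms carries a hydrogen atom.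

Two bonds form in this step, and each joins an end of the nitrogen chain to a carbon of the alkyne. N8-C2 links the methyl-bearing end nitrogen to the methoxy-bearing carbon. N7-C1 links the nitrogen that bears the methoxycarbonyl group to the methyl-bearing carbon. No bond breaks. N8-N9 drops to a single bond, and C2-C1 drops to a double bond. N9-N7 is drawn as a single bond on both sides of the arrow.

The product `COC(=O)[N:7]1[C:1](C)=[C:2](OC)[N:8](C)[N:9]1C` is a neutral five-membered ring of three adjacent nitrogen atoms and two carbon atoms, with no formal charges left on N7 and N9. Going round this ring, N7 is bonded to N9, N9 to N8, N8 to C2, C2 to C1, and C1 back to N7. All five substituents stay on the atoms that bore them in the two starting molecules. The methoxy group therefore stands on the ring carbon bonded to N8, and the methyl group of the alkyne stands on the ring carbon bonded to N7. The path traced from the saddle point reaches the two partners in one direction and this product in the other, and the two new bonds, N8-C2 and N7-C1, are the ones to watch along it.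

Counted from the complex of the two partners, the energies are electronic, at B3LYP-D3(BJ)/def2-SVP in the gas phase; how far a bond has come is measured by the share made of its change in Wiberg bond order from end to end of the path. 17.6 kcal/mol is the barrier, -52.4 kcal/mol the reaction energy. The saddle point has N8-C2 at 2.11 Å (bond order 0.33) and N7-C1 at 2.27 Å (bond order 0.26). The 158 steps of its class, computed alike, have a median of 30% for how far the two forming bonds have come at the saddle point, and eight of ten lie between 28% and 32%; here it is 29% on the mean: this step lies at the lower edge of that span, within a point of its end. These steps split at their median reaction energy, -51.5 kcal/mol: the more downhill half has its saddle points at a median of 29%, the other half at 30%: within a point of each other: in this class the two halves do not part; this step is of the more downhill half. The 87 classes computed alike, cut in three by their median reaction energies: in the most downhill third (-107.9 kcal/mol to -31.5 kcal/mol) the classes' saddle points lie at a median of 27%, in the middle third at 39%, in the third at the uphill end (-9.5 kcal/mol to +39.7 kcal/mol) at 51%; this step's class, at -51.5 kcal/mol, is of the first third; for related steps textbooks know this direction, the more downhill the earlier the saddle point, as the Hammond postulate. Within 2 points of the median of this step's class: there lie eight of ten or more of its steps, and so much a next step of the class has to allow for.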